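The bonds to be made and broken are read off the drawn reaction: `C[C:5](/[CH:7]=[C:1](/c1ccccn1)[CH:3]=[CH2:4])=[C:8]=O>>C[C:5]1=[CH:7][C:1](c2ccccn2)=[CH:3][CH2:4][C:8]1=O`. As drawn, from left to right, this step is a six-electron ring closure of a dienylketene to a cyclohexa-2,4-dienone. One bond forms, C8-C4, and no bond breaks. C8 is the central carbon of the ketene, joined to C5 by one double bond and to oxygen by another. C4 is the methylene end of the vinyl group on C1. The open chain of the reactant runs C8, C5, C7, C1, C3, C4, and the new bond closes it to a six-membered ring. Along that chain, C8-C5, C7-C1 and C3-C4 each drop to a single bond, while C5-C7 and C1-C3 each rise to a double bond. In the product, C8 is the ring ketone carbon and C4 a ring methylene between C3 and C8. C5 carries a methyl group, and C7 and C3 carry one hydrogen each. C1 carries a pyridine ring, joined through the ring carbon next to the nitrogen. Nothing was optimised in a solvent model: the gas-phase geometries are kept, and the energy in such a model is computed on them as they are; as its zero a barrier has the minimum at the reactant end of the path; barriers are told in electronic energy, at B3LYP-D3(BJ)/def2-SVP. The barrier of this step is 5.9 kcal/mol in the gas phase, 5.7 kcal/mol in a conductor-like polarizable continuum model of acetonitrile: the change of medium shifts the barrier by -0.2 kcal/mol. In the class as counted, 67 steps, the shift of the barrier has -0.4 kcal/mol as its median and -0.5 kcal/mol to -0.1 kcal/mol as the span of eight in ten; this step, itself counted, lies within that span. If a further step of this class is in question, take 0.4 kcal/mol off the value in the gas phase, and the result estimates that step's barrier in the conductor-like model of acetonitrile; that estimate has a margin of 0.3 kcal/mol, the span's greatest distance from the median; the margin speaks of the shift alone and leaves open whether the continuum model is right; the margin of this class is larger than half of its median shift (0.3 kcal/mol against 0.4 kcal/mol): in eight of ten counted steps the barrier shifts the same way, by -0.5 kcal/mol at one end and -0.1 kcal/mol at the other. Taking this step as the case, 5.9 kcal/mol less 0.4 kcal/mol is 5.5 kcal/mol, while the conductor-like model of acetonitrile gives 5.7 kcal/mol, a distance of 0.2 kcal/mol, inside the margin; the barrier in the gas phase, left as it is, lies just as far from the value computed in the conductor-like model of acetonitrile, 0.2 kcal/mol.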